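Look at the ring of five reacting atoms at the saddle point of this step, `Cl[C:2]#[N+:5][N-:6]c1ccccc1.C[C:4]#[C:7]C(F)F>>C[c:4]1[n:6](-c2ccccc2)[n:5][c:2](Cl)[c:7]1C(F)F`: C2, N5, N6, C4 and C7. What can you read off the drawing? In `Cl[C:2]#[N+:5][N-:6]c1ccccc1`, C2 carries the chlorine, N5 has the formal plus charge, and N6 has the formal minus charge and the phenyl ring. In `C[C:4]#[C:7]C(F)F`, C4 carries the methyl group and C7 the difluoromethyl group. Which bonds must form? C2-C7 forms on one side, and N6-C4 closes the other. C2-N5 and C7-C4 are drawn as triple bonds on the left, and the product is `Cc1c(C(F)F)c(Cl)nn1-c1ccccc1`.

The step drawn here, read from left to right, is a 1,3-dipolar cycloaddition of a nitrile imine to an alkyne.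

You find the saddle point and the minima on both sides optimised at B3LYP-D3(BJ)/def2-SVP in the gas phase, and every other level here is a single point on those geometries. Two questions are open. How high is the barrier? And how far does that number differ from level to level?

Before any energy, you need the convention: what follows is electronic energy at B3LYP-D3(BJ)/def2-SVP in the gas phase, with each barrier counted from the complex of the two partners, wherever nothing else is named. For this saddle point you get an 8.9 kcal/mol barrier at B3LYP-D3(BJ)/def2-SVP in the gas phase, in electronic energy, above the complex of the two partners.

What do the other levels give? Take the dispersion term away and you read a 9.1 kcal/mol barrier at B3LYP/def2-SVP//B3LYP-D3(BJ)/def2-SVP in the gas phase, in electronic energy, above the complex of the two partners. Another functional with another basis set brings you to an 8.0 kcal/mol barrier at PBE0-D3(BJ)/def2-TZVP//B3LYP-D3(BJ)/def2-SVP in the gas phase, in electronic energy, above the complex of the two partners. The last functional, on the basis set you started from, gives an 11.5 kcal/mol barrier at ωB97X-D/def2-SVP//B3LYP-D3(BJ)/def2-SVP in the gas phase, in electronic energy, above the complex of the two partners. Put a different basis set under it and you have an 11.3 kcal/mol barrier at ωB97X-D/6-311+G(d,p)//B3LYP-D3(BJ)/def2-SVP in the gas phase, in electronic energy, above the complex of the two partners.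

Now the reaction energies, in the same order of levels. You begin with a -105.9 kcal/mol reaction energy at B3LYP-D3(BJ)/def2-SVP in the gas phase, in electronic energy, between the minima at the two ends of the path. Beside it stands a -104.7 kcal/mol reaction energy at B3LYP/def2-SVP//B3LYP-D3(BJ)/def2-SVP in the gas phase, in electronic energy, between the minima at the two ends of the path. Then comes a -112.4 kcal/mol reaction energy at PBE0-D3(BJ)/def2-TZVP//B3LYP-D3(BJ)/def2-SVP in the gas phase, in electronic energy, between the minima at the two ends of the path. The last two entries are a -116.8 kcal/mol reaction energy at ωB97X-D/def2-SVP//B3LYP-D3(BJ)/def2-SVP in the gas phase, in electronic energy, between the minima at the two ends of the path and a -111.6 kcal/mol reaction energy at ωB97X-D/6-311+G(d,p)//B3LYP-D3(BJ)/def2-SVP in the gas phase, in electronic energy, between the minima at the two ends of the path.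

And the shifts in the barrier, set against the geometry's own level? Begin with the dispersion term: at B3LYP-D3(BJ)/def2-SVP, in electronic energy, the D3(BJ) dispersion term moves the barrier, counted from the complex of the two partners, by 0.2 kcal/mol: the two values count as about the same. Turn to the second functional, and from B3LYP-D3(BJ)/def2-SVP to PBE0-D3(BJ)/def2-TZVP//B3LYP-D3(BJ)/def2-SVP the barrier, counted from the complex of the two partners, moves by 0.9 kcal/mol: the two values count as about the same; both barriers are in electronic energy in the gas phase. For the last functional, on the basis set you started from, from B3LYP-D3(BJ)/def2-SVP to ωB97X-D/def2-SVP//B3LYP-D3(BJ)/def2-SVP the barrier, counted from the complex of the two partners, rises by 2.6 kcal/mol; both barriers are in electronic energy in the gas phase. And on its other basis set, from B3LYP-D3(BJ)/def2-SVP to ωB97X-D/6-311+G(d,p)//B3LYP-D3(BJ)/def2-SVP the barrier, counted from the complex of the two partners, rises by 2.4 kcal/mol; both barriers are in electronic energy in the gas phase.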